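A: Start from `C=[CH:5]/[CH:4]=[CH:2]\[NH2:8]`. N8 is an amino nitrogen that carries H8 and sits on C2. C2 is double-bonded to C4, and C4 is single-bonded to C5. C5 carries H5 and is double-bonded to a terminal methylene carbon.

B: And the products?

A: `[H][H]` and `[H]/[N:8]=[CH:2]/[CH:4]=[C:5]=C`. H8 leaves nitrogen and H5 leaves carbon, and the two hydrogens end up joined.

B: Then name the bonds, one by one.

A: N8-H8 breaks. C5-H5 breaks. H8-H5 forms. Along the chain, N8-C2 rises to a double bond, C2-C4 drops to a single bond, and C4-C5 rises to a double bond. C5 keeps its double bond to the methylene carbon, so it carries two double bonds in the product.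

B: What shape does the saddle point take?

A: The reacting atoms form a ring of six atoms there: N8, C2, C4, C5, H5 and H8.

B: The saddle point and the minima on both sides were optimised once, and every other level is a single point on those geometries. How high is the barrier at the geometry's own level, and what does each other level give for it?

A: The convention comes ahead of any energy: the level is B3LYP-D3(BJ)/def2-SVP in the gas phase and the energies are given in electronic energy, unless something else is named; a barrier is counted from the minimum at the reactant end of the path.

B: Go on, then, through the levels by name.

A: For this loss of dihydrogen, the barrier in electronic energy above the minimum at the reactant end of the path in the gas phase, always with the saddle point and the minima on both sides as optimised at B3LYP-D3(BJ)/def2-SVP, comes to 71.0 kcal/mol at B3LYP-D3(BJ)/def2-SVP, 72.4 kcal/mol at B3LYP/def2-SVP, 75.7 kcal/mol at M06-2X/def2-TZVP and 75.0 kcal/mol at ωB97M-V/def2-TZVP.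

B: What of the reaction energy?

A: At the geometry's own level the calculation finds a reaction energy of 49.0 kcal/mol in electronic energy between the minima at the two ends of the path at B3LYP-D3(BJ)/def2-SVP in the gas phase. The next single point comes out as a reaction energy of 48.2 kcal/mol in electronic energy between the minima at the two ends of the path at B3LYP/def2-SVP//B3LYP-D3(BJ)/def2-SVP in the gas phase.

B: And the two remaining levels?

A: One single point yields a reaction energy of 48.4 kcal/mol in electronic energy between the minima at the two ends of the path at M06-2X/def2-TZVP//B3LYP-D3(BJ)/def2-SVP in the gas phase. The other yields a reaction energy of 47.8 kcal/mol in electronic energy between the minima at the two ends of the path at ωB97M-V/def2-TZVP//B3LYP-D3(BJ)/def2-SVP in the gas phase.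

B: Now the shifts of the barrier against the geometry's own level, in the same order.

A: In electronic energy in the gas phase, the change from B3LYP-D3(BJ)/def2-SVP to B3LYP/def2-SVP//B3LYP-D3(BJ)/def2-SVP raises the barrier, counted from the minimum at the reactant end of the path, by 1.4 kcal/mol.

B: Next level.

A: In electronic energy in the gas phase, the change from B3LYP-D3(BJ)/def2-SVP to M06-2X/def2-TZVP//B3LYP-D3(BJ)/def2-SVP raises the barrier, counted from the minimum at the reactant end of the path, by 4.8 kcal/mol.

B: And the remaining one?

A: In electronic energy in the gas phase, the change from B3LYP-D3(BJ)/def2-SVP to ωB97M-V/def2-TZVP//B3LYP-D3(BJ)/def2-SVP raises the barrier, counted from the minimum at the reactant end of the path, by 4.0 kcal/mol.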